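Take the drawing first, `C[CH:7]1[CH2:6][CH2:8][CH2:4]1>>C[CH:7]=[CH2:6].[CH2:8]=[CH2:4]`, and ask what sits on the reacting atoms: a methyl group and one hydrogen on C7, and two hydrogens on each of C6, C8 and C4. Two carbon-carbon bonds break and two carbon-carbon single bonds become double bonds: this step and the other members of its class, steps that start from one molecule, taken from two public data sets and computed anew, share this pattern of bonds. The sorting looks at the changing bonds and at which of them share an atom, at nothing beyond in the molecule; the members hold up to 10 non-hydrogen atoms. What is the molecule on the left? It is methylcyclobutane, a saturated ring of four carbons, C7, C6, C8 and C4 in that order, closed by the bond from C4 back to C7. Every ring atom is a reacting atom. Which bonds go? The two that lie opposite each other in the ring: C7-C4 breaks and C6-C8 breaks. What do you get? Two molecules. In propene, C7-C6 rises to a double bond, with C7 bearing the methyl group and one hydrogen and C6 bearing two hydrogens. In ethene, C8-C4 rises to a double bond, with two hydrogens on each carbon. And at the saddle point? There the reacting atoms form a ring of four atoms. The two barriers are taken from the minimum at the reactant end of the path; one level serves throughout, B3LYP-D3(BJ)/def2-SVP in the gas phase, for geometries and harmonic frequencies too; in this class one molecule passes through the saddle point. The energy that vibrations keep at absolute zero, the zero-point energy, differs between starting point and saddle point: that difference is added to the electronic barrier. A correction of -4.2 kcal/mol leads from this step's barrier of 98.4 kcal/mol in electronic energy to 94.2 kcal/mol with zero-point energy. Counted over 63 of the class's steps, the correction has a median of -3.1 kcal/mol; the middle four fifths reach from -4.4 kcal/mol to -2.0 kcal/mol; the step told here lies inside that range. With only the electronic barrier of a further step in hand: take off 3.1 kcal/mol, keep 1.3 kcal/mol as margin; at least four of five counted steps lay inside. Tried on this step: 98.4 kcal/mol with 3.1 kcal/mol taken off comes to 95.3 kcal/mol; the calculation gives 94.2 kcal/mol: 1.1 kcal/mol off, inside the margin.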